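`[H]/N=C/[C:1](N)([C-:4]=[NH2+:2])/[CH:5]=N/[H]`

Groups at the reacting atoms, read off the drawing: C1 carries an amino group and an imine group, and its other two neighbours are C4 and C5, with C5 itself the carbon of a second imine group. The reaction as drawn is `[H]/N=C/[C:1](N)([C-:4]=[NH2+:2])/[CH:5]=N/[H]>>[H]/N=C/[C:1](N)=[C:4](/[CH:5]=N/[H])[NH2:2]`.

A class here gathers steps in which the same bonds change; in this step a carbon-carbon bond forms, a carbon-carbon bond breaks, a carbon-carbon single bond becomes a double bond and a carbon-nitrogen double bond becomes a single bond; its fellow members are steps that start from one molecule, from a public data set, recomputed here. Membership goes by the changing bonds and by which of them share an atom, not by what else the molecule bears; the largest member has 10 non-hydrogen atoms.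

C1 is a saturated carbon with four non-hydrogen neighbours. C4 has two neighbours, C1 and N2, and carries the formal negative charge. N2 is double-bonded to C4, holds two hydrogens and carries the formal positive charge, which leaves the reactant neutral overall. C5 bears one hydrogen and a double bond to its imine nitrogen. In this step C5 changes its carbon partner: the C1-C5 bond breaks and the C4-C5 bond forms. C4-N2 drops to a single bond, and C4-C1 rises to a double bond. The product `[H]/N=C/[C:1](N)=[C:4]([NH2:2])/[CH:5]=N/[H]` has no formal charges, and what is new in it is the double bond between C1 and C4: C1 now bears the amino group and the unlabelled imine group, and C4 bears N2 as an amino group and C5 with its imine group.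

Both barriers are electronic energies in the gas phase, counted from the minimum at the reactant end of the path, on geometries from B3LYP-D3(BJ)/def2-SVP. 16.9 kcal/mol at B3LYP/def2-SVP, 17.8 kcal/mol at B3LYP-D3(BJ)/def2-SVP: this step's barrier moves by +0.9 kcal/mol between the two. That move has a median of +0.2 kcal/mol in its class (137 steps computed alike) and runs from -0.4 kcal/mol to +0.6 kcal/mol in eight of ten: this step lies over the upper end of that span. In the median the class hardly moves, by +0.2 kcal/mol: what matters is the allowance; take the barrier at B3LYP/def2-SVP of a next step computed alike and add the median of its class; the barrier at B3LYP-D3(BJ)/def2-SVP should lie within 0.6 kcal/mol of that: eight of ten or more of the counted steps lay inside. This step's own barriers, 16.9 kcal/mol at B3LYP/def2-SVP and 17.8 kcal/mol at B3LYP-D3(BJ)/def2-SVP, differ by 0.9 kcal/mol; with the median added the sum reads 17.1 kcal/mol and misses by 0.7 kcal/mol: outside the allowance. This step is itself among the 137 steps counted.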